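`C/[N:7]=[C:4](\C)[O:9][c:8]1ccccc1C(F)(F)F>>C[N:7]([C:4](C)=[O:9])[c:8]1ccccc1C(F)(F)F`

`CCC(=O)c1cccc[c:8]1[O:9]/[C:4](C)=[N:7]/C>>CCC(=O)c1cccc[c:8]1[N:7](C)[C:4](C)=[O:9]`

The pair shown is made of two reactions of a single class: each time, from left to right as drawn, a Chapman rearrangement.

Same core in the trifluoromethyl member and the propanoyl member: a benzene ring carbon C8, plus O9, C4 and N7, with identical labels in both. Left-hand side, either reaction: C8 carries O9, O9 is singly bonded to C4, and C4 is double-bonded to N7. C4 has a methyl group on it, and N7 has one too. Right-hand side: C8 carries N7, and N7 also carries its methyl group and C4. C4 now has O9 as a carbonyl oxygen, so the product is an amide with the benzene ring on its nitrogen.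

Bond changes, for both members alike. C8-N7 forms; the left-hand side has no such bond. C8-O9 breaks. O9-C4 rises to a double bond. C4-N7 drops to a single bond.

Now the one group that differs. The trifluoromethyl member has a carbon with three fluorines on the ring carbon next to C8. The propanoyl member has, on that same ring carbon, a carbonyl carbon bearing an ethyl group. The ring carbon itself has no bond that changes. So on each side of each reaction, the varied group stands next to C8: neighbouring O9 on the left-hand side, N7 on the right-hand side, in both cases across C8.

Reaction energies are ranked with their signs, the more negative being the lower, and not ranked at 1.0 kcal/mol or less apart; either member's reaction energy is a difference between the reactant and the product, each at its lowest located minimum: right-hand side less left-hand side; in the solvent model no structure is relaxed again: reactants and products stand as optimised in the gas phase; only the medium changes; the reaction energies stay electronic and at B3LYP-D3(BJ)/def2-SVP.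

In the gas phase, -17.6 kcal/mol is computed as the reaction energy of the trifluoromethyl member, -19.5 kcal/mol as that of the propanoyl member: a difference of 1.9 kcal/mol, and the propanoyl member lies lower.

The reaction energies in a conductor-like polarizable continuum model of toluene are -19.1 kcal/mol (the trifluoromethyl member) and -20.2 kcal/mol (the propanoyl member); the propanoyl member's reaction energy is the lower of the two, by 1.1 kcal/mol.

On paper, the propanoyl member's reaction forwards and the trifluoromethyl member's backwards add up to an exchange, whose energy is the propanoyl member's reaction energy less the trifluoromethyl member's.

The shifts from the gas phase to the conductor-like model of toluene are -1.5 kcal/mol (the trifluoromethyl member) and -0.7 kcal/mol (the propanoyl member); with its sign, the difference is -1.9 kcal/mol before and -1.1 kcal/mol after the change, 0.8 kcal/mol apart.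

For 178 counted pairs from 132 reactions of the class, a pair's difference changes by a median of 0.2 kcal/mol, against 0.7 kcal/mol for a reaction energy alone, both as sizes; in eight pairs out of ten the change is 0.5 kcal/mol or less; for the 67 pairs that can be ranked in the gas phase, the ranking in the conductor-like model of toluene is the same in 53, reversed in none and too close to call in 14; this pair was itself counted for the class.

Given a further pair from this class, take the difference in the conductor-like model of toluene to be its value in the gas phase: within 0.5 kcal/mol of that value eight times out of ten; the lower member stays the lower in 53 of 67 pairs that can be ranked; a difference changes by 0.2 kcal/mol in the median, a reaction energy on its own shifts by 0.7 kcal/mol: at least twice as much; the 0.5 kcal/mol reflects how the differences scatter, not how accurate the continuum model is.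

This pair: a change of 0.8 kcal/mol in the difference, outside the 0.5 kcal/mol that covers eight pairs in ten; in the gas phase as in the conductor-like model of toluene, the lower reaction energy belongs to the propanoyl member.

How often such an estimate holds was counted on some computed cases of the class; for further cases it may hold less often.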